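`C1CC[C:8]([CH:1]=[O:7])=[C:6]([CH3:3])C1>>C1CC/[C:8](=[CH:1]/[OH:7])[C:6](=[CH2:3])C1`

`c1cc([C:1]([C:8]2=[C:6]([CH3:3])CCCC2)=[O:7])co1>>c1cc(/[C:1](=[C:8]2\CCCC[C:6]2=[CH2:3])[OH:7])co1`

Each of the two reactions drawn here, read from left to right, is a [1,5] sigmatropic shift of hydrogen from a methyl group, cis to the carbonyl group, to the oxygen of an enone or enal, giving a dienol.

Both reactants share one frame. Each is built on a six-membered carbocycle with one ring double bond. The two carbons of that double bond are C6 and C8: C6 carries the methyl group, with C3 as its carbon and H3 as the hydrogen that changes place, and C8 carries the carbonyl group, with C1 as its carbon and O7 as its oxygen. The hydrogen member starts from an enal, with a hydrogen on C1. The 3-furyl member starts from an enone, with a furan ring bound to C1. In both reactions H3-C3 breaks and H3-O7 forms. In the same step C3-C6 rises to a double bond, C6-C8 drops to a single bond, C8-C1 rises to a double bond and C1-O7 drops to a single bond. The one group that differs between the members stands on C1. That atom lies outside H3-C3 and H3-O7 and is bonded directly to O7, the atom that receives H3. Each product is a dienol: C3 is a methylene end on C6, and C8 is double-bonded to C1, which bears the hydroxyl group and the varied group.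

Both members' barriers are counted from the reactant at its lowest located minimum; at 1.0 kcal/mol or less a gap counts as too close to call; the geometries come from the gas phase for both media; the kind of energy and the level stay the same throughout: electronic energy, at B3LYP-D3(BJ)/def2-SVP.

In the gas phase one finds a barrier of 30.2 kcal/mol for the hydrogen member and of 29.3 kcal/mol for the 3-furyl member, a gap of 0.9 kcal/mol: too close to call.

The hydrogen member comes to a barrier of 32.1 kcal/mol in a conductor-like polarizable continuum model of acetonitrile, the 3-furyl member to one of 30.9 kcal/mol; the gap is 1.2 kcal/mol, and the lower barrier is the 3-furyl member's.

The hydrogen member's barrier moves by +1.9 kcal/mol from the gas phase to the conductor-like model of acetonitrile, the 3-furyl member's by +1.6 kcal/mol; the gap, the 3-furyl member's barrier less the hydrogen member's, goes from -0.9 kcal/mol to -1.2 kcal/mol: a move of 0.3 kcal/mol.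

Across 199 counted pairs of 138 reactions in this class, a single barrier moves by a median of 1.2 kcal/mol, the gap of a pair by a median of 0.2 kcal/mol, signs left aside; eight of ten gaps stay within 0.5 kcal/mol; 77 of the pairs have a gap that is called in the gas phase: in the conductor-like model of acetonitrile the order is kept in 65 of these, turned round in none and too close to call in 12; this pair is among those counted.

Turning to a further pair of the class, the gap in the conductor-like model of acetonitrile is usually found within 0.5 kcal/mol of the gap in the gas phase; against a gap's 0.2 kcal/mol, a barrier's own median move is 1.2 kcal/mol: twice as much or more; how true the continuum model is lies outside these numbers.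

The gap of this pair moves by 0.3 kcal/mol, which lies within the 0.5 kcal/mol that covers eight cases of ten; and an order that cannot be called in the gas phase is called in the conductor-like model of acetonitrile: the lower barrier is the 3-furyl member's.

How often such an estimate holds was counted on some computed cases of the class; for further cases it may hold less often.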